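`C[C:8](=O)[CH:2](C)C.[H]/N=[CH:9]\N`

Methyl isopropyl ketone has its carbonyl carbon C8 carrying an oxygen and a methyl group, and right next to it stands C2, the branching carbon of the isopropyl group, with two methyl groups and one hydrogen on it; formamidine has a single carbon, C9, which carries an imine nitrogen, an amino nitrogen and the hydrogen H9: `C[C:8](=O)[CH:2](C)C.[H]/N=[CH:9]\N>>C[CH2:2]C.[H]/N=[C:9](\N)[C:8](C)=O`. In this step, as in every member of its class, a carbon-carbon bond forms, a carbon-hydrogen bond forms, a carbon-carbon bond breaks and a carbon-hydrogen bond breaks; the members are steps that start from two molecules, all from a public data set and recomputed here. The class takes in which changing bonds share an atom and leaves out all else in a structure; in size the members go up to 10 non-hydrogen atoms. Two bonds break: C2-C8, which holds the acetyl group on the isopropyl carbon, and C9-H9, which holds the hydrogen on the formamidine carbon. The acetyl group, attached through C8, and the hydrogen H9 trade places between C2 and C9. The saddle point has C2, C8, C9 and H9 in a ring of four atoms. Two new bonds stand in the products. C2-H9 forms and gives propane, whose central carbon C2 bears two methyl groups and two hydrogens. C8-C9 forms and gives the second product, in which C9 bears the imine nitrogen, the amino nitrogen and the acetyl group, with the carbonyl carbon C8 joined straight to it.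

The geometries come from B3LYP-D3(BJ)/def2-SVP; the barriers, electronic energies in the gas phase, count from the separated molecules. The barrier of this step: 71.2 kcal/mol at B3LYP-D3(BJ)/def2-SVP; 77.2 kcal/mol at ωB97M-V/def2-TZVP; the move, +6.0 kcal/mol. The class's own record, 86 steps computed alike: a median move of +5.7 kcal/mol, eight of ten from +4.0 kcal/mol to +8.3 kcal/mol: this step lies inside that span. What carries over to a next step computed alike is the barrier at B3LYP-D3(BJ)/def2-SVP plus the class's median, with an allowance of 2.6 kcal/mol, as an estimate of the barrier at ωB97M-V/def2-TZVP: of the steps counted, eight of ten or more bear that out. Taken as it is, this step's barrier at B3LYP-D3(BJ)/def2-SVP misses the one at ωB97M-V/def2-TZVP by 6.0 kcal/mol; adding the median gives 76.9 kcal/mol and leaves 0.3 kcal/mol: within the allowance. This step is itself among the 86 steps counted.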